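`C/[N:3]=[N+:5](\C)[N-:7]C(=O)C(F)(F)F.COC[C:4]#[CH:9]`

Bonds to make: N3-C4 and N7-C9, both new on the product side of this reaction: `C/[N:3]=[N+:5](\C)[N-:7]C(=O)C(F)(F)F.COC[C:4]#[CH:9]>>COC[C:4]1=[CH:9][N:7](C(=O)C(F)(F)F)[N:5](C)[N:3]1C`. The step drawn here, read from left to right, is a 1,3-dipolar cycloaddition of an azimine to an alkyne.

The azimine `C/[N:3]=[N+:5](\C)[N-:7]C(=O)C(F)(F)F` is a chain of three nitrogens, N3, N5 and N7. N3 carries a methyl group and is double-bonded to N5. N5 carries the second methyl group and the formal positive charge, and is single-bonded to N7. N7 carries the formal negative charge and a trifluoroacetyl group, attached through its carbonyl carbon. The alkyne `[CH:9]#[C:4]COC` has a triple bond between C4 and C9. C9 is the terminal carbon and carries one hydrogen. C4 carries a methoxymethyl group, attached through its methylene carbon.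

The product `COC[C:4]1=[CH:9][N:7](C(=O)C(F)(F)F)[N:5](C)[N:3]1C` has one ring of five atoms, in the order C4, C9, N7, N5, N3. N3-C4 joins the methyl-bearing end of the azimine to the substituted alkyne carbon, and N7-C9 joins the acylated nitrogen to the carbon with the hydrogen. N3-N5 drops to a single bond, leaving N3 with three single bonds: to its methyl carbon, to N5 and to C4. C4-C9, a triple bond in the alkyne, is a double bond in the ring. No pair of atoms bonded in the reactants is unbonded in the product, and the product is drawn with no formal charges.

Each reaction energy is taken between the separate, relaxed molecules of the two sides; the two levels differ in how the energy is computed, not in the structures: the geometries are those of B3LYP-D3(BJ)/def2-SVP; all energies are electronic energies in the gas phase. From B3LYP/def2-SVP to B3LYP-D3(BJ)/def2-SVP this step's reaction energy goes from -59.3 kcal/mol to -68.1 kcal/mol, a shift of -8.8 kcal/mol. For this class (413 counted steps), the median shift is -8.1 kcal/mol and eight of ten fall between -9.8 kcal/mol and -6.8 kcal/mol; among those counted, this step lies inside that span. On a further step of the class, the class's rule gives that step's reaction energy at B3LYP-D3(BJ)/def2-SVP as the one at B3LYP/def2-SVP less 8.1 kcal/mol, allowing 1.7 kcal/mol, that span's farthest reach from its median; the margin tells how well the one level can stand in for the other in this class, not how accurate either is. Worked on this step, -59.3 kcal/mol less 8.1 kcal/mol makes -67.4 kcal/mol; at B3LYP-D3(BJ)/def2-SVP the calculation gives -68.1 kcal/mol, 0.7 kcal/mol away, inside the margin. B3LYP-D3(BJ)/def2-SVP puts this step's reaction energy too low: on the same geometries ωB97M-V/def2-TZVP gives -64.2 kcal/mol.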